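Which groups sit on or next to the reacting atoms of `C[C@@H:2]1[CH:1]=[C:8](c2ccccn2)[CH2:4][N:3]=[N:5]1>>C/[CH:2]=[CH:1]\[C:8](c1ccccn1)=[CH2:4].[N:3]#[N:5]`? C2 carries a methyl group and one hydrogen, and it is a stereocentre as drawn. C8 carries a pyridine ring, attached through the ring carbon beside the pyridine nitrogen. C1 stands between C2 and C8 and bears one hydrogen. C4 is a methylene group, with C8 on one side and N3 on the other. N3 and N5 bear no substituent: each is bonded to one carbon and to the other nitrogen.

The step drawn here, read from left to right, is a retro-Diels-Alder loss of dinitrogen from a 3,6-dihydropyridazine to a diene.

What is the starting ring made of? The reactant is a six-membered ring of four carbons and two nitrogens. Going round it, the atoms run C2, C1, C8, C4, N3, N5 and back to C2. It holds two double bonds as drawn, one between C1 and C8 and one between N3 and N5. The carbons that bear the methyl group and the pyridine ring are both joined to C1.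

Which bonds break? Two bonds break: C2-N5 and C4-N3. They are the two single bonds that tie the nitrogen pair to the carbon frame, one at the carbon bearing the methyl group and one at the methylene carbon. With both of them broken, the ring is open and the two nitrogens leave as `N#N`. Nothing new is joined: no pair of atoms becomes bonded that was unbonded in the reactant.

What happens to the bonds that remain? C2-C1 rises to a double bond. C8-C4 rises to a double bond. C1-C8 drops to a single bond. N3-N5 rises to a triple bond.

What does the carbon product carry? The diene `[CH2:4]=[C:8](/[CH:1]=[CH:2]\C)c1ccccn1` is a chain of four carbons, C2, C1, C8 and C4. The methyl group stays on C2, now at one end of the diene, and C4 is the methylene end at the other. The pyridine ring stays on C8, an inner carbon of the diene, and C1 keeps its one hydrogen. C2 ends as an alkene carbon with its methyl group and one hydrogen, and the stereocentre of the reactant is gone.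

A bond's progress is the share made of its change in Wiberg bond order from end to end of the path; the energies, electronic, in the gas phase, at B3LYP-D3(BJ)/def2-SVP, count from the minimum at the reactant end of the path. The step has a barrier of 13.1 kcal/mol and a reaction energy of -29.4 kcal/mol. At the saddle point C2-N5 measures 1.88 Å (bond order 0.53) and C4-N3 measures 1.84 Å (bond order 0.58).

There the two breaking bonds have come 42% of their way on the mean; in its class, 274 steps computed alike, the median is 38% and eight of ten lie between 35% and 41%: this step lies at the upper edge of that span, within a point of its end. Of these steps the half with a reaction energy of -31.5 kcal/mol or under has its saddle points at a median of 38%, the other half at 39%: within a point of each other: in this class the two halves do not part; this step is of the less downhill half. The 87 classes computed alike, cut in three by their median reaction energies: in the most downhill third (-107.9 kcal/mol to -31.5 kcal/mol) the classes' saddle points lie at a median of 27%, in the middle third at 39%, in the third at the uphill end (-9.5 kcal/mol to +39.7 kcal/mol) at 51%; this step's class, at -31.5 kcal/mol, is of the first third; for related steps textbooks know this direction, the more downhill the earlier the saddle point, as the Hammond postulate. Eight of ten or more of the steps of this step's class keep within 3 points of its median; allow for as much on a next step of the class. With the geometries unchanged, a better level, ωB97M-V/def2-TZVP, gives this step a reaction energy of -34.4 kcal/mol. At ωB97M-V/def2-TZVP the median reaction energy for this step's class would be about -36 kcal/mol in place of -31.5 kcal/mol.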